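`C/[N:6]=[N+:8](\C)[N-:4]C(=O)C(F)(F)F.COC(=O)C[C:7]#[CH:1]`

The ring in which the bonds change at the saddle point holds five atoms, N6, N8 and N4 from one partner and C1 and C7 from the other, in the step `C/[N:6]=[N+:8](\C)[N-:4]C(=O)C(F)(F)F.COC(=O)C[C:7]#[CH:1]>>COC(=O)C[C:7]1=[CH:1][N:6](C)[N:8](C)[N:4]1C(=O)C(F)(F)F`. One partner, `C/[N:6]=[N+:8](\C)[N-:4]C(=O)C(F)(F)F`, is an open chain of three nitrogen atoms. N6 carries a methyl group and is doubly bonded to N8. N8 carries another methyl group and the formal positive charge, and a single bond joins it to N4. N4 carries the formal negative charge and the trifluoroacetyl group, a carbonyl group bearing a trifluoromethyl group. The other partner, `[CH:1]#[C:7]CC(=O)OC`, is a terminal alkyne. C1 is its terminal carbon and bears a hydrogen atom, while C7 is the inner carbon and bears a methylene group that leads to the methyl ester. Which ends meet which? As drawn, the terminal carbon C1 pairs with the methyl-bearing N6, and the substituted carbon C7 pairs with the acylated N4. N6-C1 forms and N4-C7 forms in this step, and N8 remains the middle atom of the nitrogen chain. The double bond N6-N8 drops to a single bond. The triple bond C1-C7 is drawn as a double bond in the product. That product, `COC(=O)C[C:7]1=[CH:1][N:6](C)[N:8](C)[N:4]1C(=O)C(F)(F)F`, is drawn with a ring of five atoms, running C7, C1, N6, N8, N4 and back to C7, and with no formal charges. Both carbon-nitrogen bonds of this ring are new, and its nitrogen-nitrogen bonds come from the chain. The trifluoroacetyl group remains on N4, the methyl groups remain on N6 and N8, and the ester side chain remains on C7.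

Each number in a solvent rests on single points at the gas-phase geometries, in electronic energy at B3LYP-D3(BJ)/def2-SVP, and is set against the gas phase; the barrier is counted from the complex of the two partners; up to 0.5 kcal/mol counts as about the same. For the step as drawn, the calculation gives a barrier of 14.5 kcal/mol in the gas phase. Acetonitrile raises the barrier by 1.7 kcal/mol in the conductor-like model and raises it by 1.7 kcal/mol in SMD. Toluene raises the barrier by 0.9 kcal/mol in the conductor-like model and raises it by 0.4 kcal/mol in SMD: the second counts as about the same as in the gas phase. Of the two solvents in the conductor-like model, acetonitrile gives the higher barrier, by 0.8 kcal/mol. By charge is meant the IAO charge. The labelled atoms are N6, N8 and N4 of the nitrogen chain and C1 and C7 of the alkyne; at them N6-C1 and N4-C7 form, N6-N8 drops to a single bond, C1-C7 is drawn as a double bond in the product, and N8-N4 is drawn single on both sides. At the transition state the labelled atoms bear 0.31 e less charge, signs aside, than at the reactant end of the path. Of every 100 steps computed alike whose labelled atoms bear over 0.10 e less charge, signs aside, at the transition state, acetonitrile in the conductor-like model lowers the barrier in 31, leaves it about the same in 35 and raises it in 34: this step is one of the 34 with the higher barrier; in SMD acetonitrile raises this step's barrier.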